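The forecaster reasoned that a three-atom dipole meeting an alkene should close a small ring in one go. I start from the same place it did, with the structures and nothing else.

Let me name the players. Partner A is `[CH:3]#[N+:1][O-:6]`, which bears N1, C3 and O6, and partner B is `C=CCOC(=O)[CH:7]=[CH2:9]`, which bears C7 and C9. In the drawing, C3 carries one hydrogen, N1 bears the positive formal charge and O6 the negative one. C7 is the alkene carbon that carries the ester group. C9 is the methylene end of that alkene. The allyl group on the far side of the ester has a double bond of its own, and it comes through unchanged in the drawn product.

What has to happen? C3-C9 forms. O6-C7 forms. The product `C=CCOC(=O)[C@H]1CC=NO1` then holds a ring of five atoms as drawn, with the ester group on the carbon next to the ring oxygen.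

Now the forecaster's reasoning. It mistook the carbon end of the dipole for the nucleophilic end, which in a nitrile oxide is the oxygen, and so expected that carbon to act as the nucleophile toward the terminal alkene carbon. It thought the oxygen would then close onto the carbon that bears the ester. The forecaster argued that the carbon-carbon contact should be the tighter of the two at the saddle point, and that the oxygen-carbon contact should be the more stretched one. The forecaster judged that the reaction would release much energy, since two pi bonds would become two sigma bonds. From that it expected a saddle point close to the reactants in character, with both new bonds still long. For the height of the climb, the forecaster reasoned that the ester should help the alkene and that the small dipole would meet nothing in its way. It thought the lack of substituents on the dipole might add something to the barrier.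

That is the forecast. I move on to the calculation, and I take geometry before energy.

The reacting atoms form a ring of five atoms at the saddle point, and the acrylate part is s-cis there. I look at the carbon-carbon contact. The optimised saddle point has a C3-C9 distance of 2.15 Å at the transition state. The forecast of 2.20 Å for C3-C9 is 0.05 Å longer than the calculated value and counts as a hit.

Then the oxygen side. Here I find an O6-C7 distance of 2.45 Å. On this length, the forecast of 2.42 Å for O6-C7 is 0.03 Å shorter than the calculated value and counts as a hit.

Lengths alone leave open how much bonding there is. I need bond orders, and a convention for them: by bond order is meant the Wiberg bond order in the IAO basis, by charge the IAO charge, at B3LYP-D3(BJ)/def2-SVP. With that fixed, C3-C9 has covered 32% of the way to its product bond order at the transition state. For the other contact, O6-C7 has covered 19% of the way to its product bond order. Over both, the two forming bonds have made 26% of their change in bond order on average. As to where the saddle point lies on the path, the blind forecast that the transition state would be early holds: the saddle point is early.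

One question on the route itself: how many stages? In the calculation the path has a single stage.

Only the energy is left. A word on the bookkeeping before any value: barriers are counted from the separated molecules; unless something else is named they are given in electronic energy, in the gas phase, at M06-2X/def2-TZVP//B3LYP-D3(BJ)/def2-SVP. I check the thermodynamic side, and the computed result is a reaction energy in electronic energy between the separate, relaxed molecules of the two sides at M06-2X/def2-TZVP//B3LYP-D3(BJ)/def2-SVP in the gas phase that comes to -43.9 kcal/mol. Then the climb. Reaching the saddle point takes a barrier of 13.7 kcal/mol in electronic energy above the separated molecules at M06-2X/def2-TZVP//B3LYP-D3(BJ)/def2-SVP in the gas phase. The blind forecast of 11.0 kcal/mol for the barrier in electronic energy above the separated molecules at M06-2X/def2-TZVP//B3LYP-D3(BJ)/def2-SVP in the gas phase lies 2.7 kcal/mol under the calculated value.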